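At the reactant end of the path stands an open chain, `N=[C:1]=[CH:9]/[CH:8]=[CH:7]\[CH:6]=[CH:3]\O`. Its nitrogen terminus is joined by a double bond to C1, and C1 carries a second double bond to C9, so the chain begins with a cumulated unit. From C9 a single bond leads to C8, a double bond joins C8 and C7, a single bond joins C7 and C6, and a double bond joins C6 and C3. C3 bears the hydroxyl group and ends the carbon chain. The product is `[H]/N=[C:1]1\[CH:9]=[CH:8][CH:7]=[CH:6][CH:3]1O`, a ring of six carbon atoms in which C1 keeps its double bond to nitrogen outside the ring and C3 keeps its hydroxyl group.

Reading one drawing against the other gives the list of changes. C3-C1 forms, and this is the only new bond; no bond breaks. Around the chain the double bonds shift by one position. C3-C6 drops to a single bond. C6-C7 rises to a double bond. C7-C8 drops to a single bond. C9-C8 rises to a double bond. C1-C9 drops to a single bond. The six reacting carbon atoms make up a ring of six atoms at the transition state.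

Three matters are left open by the drawings. How high does the path lie at its top? Where in the course of the bond changes does that top come? And does the ring closure pass through one stage or through several? On the last of these, the calculation finds that the path has a single stage.

Two conventions are needed from here on. For the energies, what follows is electronic energy at B3LYP-D3(BJ)/def2-SVP in the gas phase wherever nothing else is named, with each barrier counted from the minimum at the reactant end of the path. For the bonds, the bond orders are of Wiberg's kind, in the IAO basis.

In the open chain as drawn, nothing joins the two chain ends. The quantity to watch along the path is the contact between C3 and C1. The top of the path is the natural place to look at that contact. In the calculation, 40% into the stretch of the path in which the bonds change, the electronic energy at B3LYP-D3(BJ)/def2-SVP in the gas phase stands at 14.0 kcal/mol above the minimum at the reactant end of the path; C3-C1 is 2.18 Å long (bond order 0.32). As to its location, the transition state comes at 40% of the stretch of the path in which the bonds change, and judged by how far the bond changes have come, the transition state is early. For the new bond itself, C3-C1 reaches half of its change at 52% of the stretch of the path in which the bonds change.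

Beyond the top, the thing to look at is again the distance between C3 and C1, now with the energy relative to the open chain in view. The calculation shows that 73% into the stretch of the path in which the bonds change, the electronic energy at B3LYP-D3(BJ)/def2-SVP in the gas phase stands at -1.4 kcal/mol above the minimum at the reactant end of the path; C3-C1 is 1.85 Å long (bond order 0.75).

What remains is the height of the path, and how it depends on the method used for the energy. On the geometries' own method the calculation gives a barrier in electronic energy above the minimum at the reactant end of the path at B3LYP-D3(BJ)/def2-SVP in the gas phase that comes to 14.0 kcal/mol. With the energy re-evaluated on the same geometries, the calculation gives a barrier in electronic energy above the minimum at the reactant end of the path at ωB97M-V/def2-TZVP//B3LYP-D3(BJ)/def2-SVP in the gas phase that comes to 17.5 kcal/mol.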